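`N#Cc1ccc([C@@H:6]2[CH:8]=[CH:4][CH2:2][C:5](=O)[O:7]2)cc1>>N#Cc1ccc(/[CH:6]=[CH:8]\[CH:4]=[CH2:2])cc1.O=[C:5]=[O:7]`

`O=[C:5]1[CH2:2][CH:4]=[CH:8][C@H:6](C2CCCC2)[O:7]1>>O=[C:5]=[O:7].C1CCC(/[CH:6]=[CH:8]\[CH:4]=[CH2:2])C1`

Taken from left to right as drawn, the one reaction is a retro-hetero-Diels-Alder loss of carbon dioxide from a 3,6-dihydro-2-pyranone to a diene and so is the other.

Same in both: a six-membered ring on the left, running O7, C5, C2, C4, C8, C6 and back to O7, and carbon dioxide plus an open-chain diene on the right, with the labels on the same atoms. On the left, C5 carries a carbonyl oxygen besides O7, C2 is a methylene, and the one ring double bond lies between C4 and C8. On the right, C5 and O7 with that carbonyl oxygen make up the carbon dioxide, and the diene reads C2, C4, C8, C6 from its methylene end. Two bonds break: C2-C5 and C6-O7. The ring is gone on the right. C2-C4 rises to a double bond, C8-C6 rises to a double bond, and O7-C5 rises to a double bond. C4-C8 drops to a single bond. The changed group is the one on C6: the 4-cyanophenyl member has a 4-cyanophenyl group there, bonded through the benzene ring carbon opposite the cyano group, and the cyclopentyl member has a cyclopentyl group, bonded through a ring carbon. On the left, that group sits on C6, an atom whose bonds change, with O7 as a ring neighbour of C6. On the right it sits on C6 again, at the substituted end of the diene, drawn cis to C4 across the C8-C6 double bond.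

What is compared throughout is the electronic reaction energy in the gas phase; which member has the lower, that is the more negative, reaction energy is said only for differences above 1.0 kcal/mol; a reaction energy is, for both members, the difference between the separate, relaxed molecules of the two sides, left-hand side subtracted from right-hand side; the four numbers rest on the structures optimised at B3LYP-D3(BJ)/def2-SVP.

At M06-2X/def2-TZVP, -1.2 kcal/mol is computed as the reaction energy of the 4-cyanophenyl member, 4.6 kcal/mol as that of the cyclopentyl member, so that the 4-cyanophenyl member lies 5.8 kcal/mol lower.

The 4-cyanophenyl member's reaction energy at ωB97M-V/def2-TZVP amounts to 0.1 kcal/mol, the cyclopentyl member's to 4.9 kcal/mol; the two differ by 4.8 kcal/mol, with the 4-cyanophenyl member the lower.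

On paper, the cyclopentyl member's reaction forwards and the 4-cyanophenyl member's backwards add up to an exchange, whose energy is the cyclopentyl member's reaction energy less the 4-cyanophenyl member's.

Putting ωB97M-V/def2-TZVP in place of M06-2X/def2-TZVP shifts the 4-cyanophenyl member's reaction energy by +1.3 kcal/mol and the cyclopentyl member's by +0.3 kcal/mol; that takes the difference from +5.8 kcal/mol to +4.8 kcal/mol: a change of 1.0 kcal/mol.

The count for this class covers 387 pairs built from 306 reactions: one reaction energy shifts by 0.3 kcal/mol and a pair's difference by 0.3 kcal/mol (median sizes); in eight pairs out of ten the difference changes by 0.6 kcal/mol at most; ranking is possible at M06-2X/def2-TZVP for 272 pairs: at ωB97M-V/def2-TZVP the ranking comes out the same in 255, opposite in none, too close to call in 17; this pair was itself counted.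

On a further pair from this class, take the difference at ωB97M-V/def2-TZVP to be its value at M06-2X/def2-TZVP: within 0.6 kcal/mol of that value eight times out of ten; of the 272 ranked pairs the ranking survives in 255; for a single reaction energy the median shift, 0.3 kcal/mol, is not above the 0.3 kcal/mol by which a difference changes; agreement between the two settings is counted; the accuracy of either level is a separate matter.

For this pair the rule is off by 1.0 kcal/mol, a miss outside the 0.6 kcal/mol that covers eight pairs in ten; the 4-cyanophenyl member stays the lower member, at M06-2X/def2-TZVP and at ωB97M-V/def2-TZVP.

How often such an estimate holds was counted on some computed cases of the class; for further cases it may hold less often.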